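`COc1ccccc1[C:5]1=[CH:8][CH2:4][O:7][S@@:2](=O)[CH2:1]1`

The ring of the reactant holds six atoms in sequence: C1, S2, O7, C4, C8 and C5. C1 is a methylene group that stands between the sulfur atom S2 and the alkene carbon C5. C5 carries the aryl ring, a benzene ring with a methoxy group ortho to the point of attachment, and the ring double bond joins C5 to C8, which bears one hydrogen. C4 is a second methylene group, bonded to C8 on one side and to the ring oxygen O7 on the other. Besides O7 and C1, S2 carries an exocyclic oxygen, and it is a stereocentre as drawn.

The reaction as drawn is `COc1ccccc1[C:5]1=[CH:8][CH2:4][O:7][S@@:2](=O)[CH2:1]1>>COc1ccccc1[C:5]([CH:8]=[CH2:4])=[CH2:1].O=[S:2]=[O:7]`. As drawn, from left to right, this step is a retro-hetero-Diels-Alder loss of sulfur dioxide from a sultine to a diene.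

Setting the two sides against each other, two bonds break: C1-S2 and C4-O7. The ring is cut at both of its links to the heteroatoms, so S2 leaves with O7 and the exocyclic oxygen as sulfur dioxide, and the four carbons C1, C5, C8 and C4 remain as an open chain. In that chain C1-C5 rises to a double bond, C8-C4 rises to a double bond and C5-C8 drops to a single bond, while O7-S2 rises to a double bond in the sulfur dioxide. Every new double bond lies between atoms that are already joined in the reactant, and no bond forms between atoms that were apart. C5 keeps its aryl ring and becomes an inner carbon of the diene; the methoxy group takes no part in the bond changes as drawn.

For what comes next, the bond orders are of Wiberg's kind, in the IAO basis. What follows is electronic energy at B3LYP-D3(BJ)/def2-SVP in the gas phase wherever nothing else is named, with each barrier counted from the minimum at the reactant end of the path. The bonds to look at along the path are C1-S2 and C4-O7: 25% into the stretch of the path in which the bonds change, the electronic energy at B3LYP-D3(BJ)/def2-SVP in the gas phase stands at 16.8 kcal/mol above the minimum at the reactant end of the path; C1-S2 is 2.13 Å long (bond order 0.58), C4-O7 is 1.85 Å long (0.57).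

Where does the transition state lie? The transition state comes at 38% of the stretch of the path in which the bonds change. Judged by how far the bond changes have come, the transition state is central. The path runs in one stage.

How high is the transition state? The calculation gives an 18.9 kcal/mol barrier in electronic energy above the minimum at the reactant end of the path at B3LYP-D3(BJ)/def2-SVP in the gas phase, and beside it stands a 23.6 kcal/mol barrier in electronic energy above the minimum at the reactant end of the path at ωB97M-V/def2-TZVP//B3LYP-D3(BJ)/def2-SVP in the gas phase.

Then, for C1-S2 and C4-O7, 96% into the stretch of the path in which the bonds change, the electronic energy at B3LYP-D3(BJ)/def2-SVP in the gas phase stands at 10.4 kcal/mol above the minimum at the reactant end of the path; C1-S2 is 2.72 Å long (bond order 0.11), C4-O7 is 2.76 Å long (0.04). The point at 96% of that stretch is not the path's end: its energy stands 3.9 kcal/mol above the minimum at the product end of the path. The step has a reaction energy in electronic energy between the minima at the two ends of the path at B3LYP-D3(BJ)/def2-SVP in the gas phase that comes to 6.5 kcal/mol.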